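`c1cc(-c2ccoc2)[n:6][c:3]([N:4]=[N+:1]=[N-:7])c1>>c1cc(-c2ccoc2)[n:6]2[n:7][n:1][n:4][c:3]2c1`

`CC(C)(C)Oc1ccc[c:3]([N:4]=[N+:1]=[N-:7])[n:6]1>>CC(C)(C)Oc1ccc[c:3]2[n:4][n:1][n:7][n:6]12`

As drawn, from left to right, either reaction is an azide-tetrazole ring closure.

Single change between the two structures: the 3-furyl member carries a furan ring, joined by a carbon-carbon bond, where the tert-butoxy member carries a tert-butyl group joined through an ether oxygen. Everything else is shared. Each reactant is a pyridine with two substituents, one on either side of the ring nitrogen N6. C3, one neighbour of N6, bears the azide chain: N4 is bonded to C3, N1 is the central nitrogen with the formal positive charge, and N7 is the terminal nitrogen with the formal negative charge. The changed group stands on the other ring carbon bonded to N6. Note for later: it sits next to an atom that gains a bond, and on neither atom of the new bond. In both members one bond forms, N6-N7, joining the ring nitrogen to the terminal azide nitrogen. No bond breaks as drawn. C3-N4 gains double-bond character in the drawn product. Each product is a bicycle: a five-membered tetrazole ring of four nitrogens and one carbon, fused to the six-membered pyridine ring. The furan ring and the ether group both stay on their carbon.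

No structure is optimised anew in the solvent model: the geometries are the gas-phase ones; which barrier is the lower is said only for gaps over 1.0 kcal/mol; the kind of energy and the level stay the same throughout: electronic energy, at B3LYP-D3(BJ)/def2-SVP; either member's barrier starts from the reactant at its lowest located minimum.

The barriers in the gas phase are 19.6 kcal/mol for the 3-furyl member and 25.1 kcal/mol for the tert-butoxy member: the 3-furyl member has the lower barrier, by 5.5 kcal/mol.

The 3-furyl member comes to a barrier of 18.7 kcal/mol in a conductor-like polarizable continuum model of acetonitrile, the tert-butoxy member to one of 23.6 kcal/mol; the gap is 4.9 kcal/mol, and the lower barrier is the 3-furyl member's.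

The 3-furyl member's barrier moves by -0.9 kcal/mol from the gas phase to the conductor-like model of acetonitrile, the tert-butoxy member's by -1.5 kcal/mol; the gap between the two, counted as the tert-butoxy member's barrier less the 3-furyl member's, changes from +5.5 kcal/mol to +4.9 kcal/mol, by 0.6 kcal/mol.

Across 442 counted pairs of 386 reactions in this class, a barrier's move has a median size of 1.0 kcal/mol, a gap's move one of 0.3 kcal/mol, and eight of ten gaps move by no more than 0.5 kcal/mol; of the 85 pairs whose gap is called in the gas phase, the order in the conductor-like model of acetonitrile is the same in 62, the reverse in none and too close to call in 23; this pair is among those counted.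

With a further pair of the class in view, the gap in the conductor-like model of acetonitrile is estimated as the gap in the gas phase, plus or minus 0.5 kcal/mol in eight cases of ten; a barrier by itself moves by 1.0 kcal/mol in the median, at least twice as far as a gap (0.3 kcal/mol); these numbers leave aside how near the continuum model comes to the truth.

This pair's own move of the gap, 0.6 kcal/mol, lies beyond the 0.5 kcal/mol that covers eight cases of ten; and the order stands: the lower barrier is the 3-furyl member's in the gas phase and in the conductor-like model of acetonitrile.

How often such an estimate holds was counted on some computed cases of the class; for further cases it may hold less often.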